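In `N=[C:7](N)[NH2:9].C/[CH:8]=[N:6]\O>>[H]/N=[C:7](\N)[N:6](O)[C@H:8](C)[NH2:9]`, two bonds have to form and one has to break: C8-N9 forms, N6-C7 forms and C7-N9 breaks, while C8-N6 drops to a single bond. In the reactants, C7 carries three nitrogens, N9 among them. C8 bears a methyl group and a hydrogen and is doubly bonded to N6, which holds the hydroxyl group. On the product side C7 again carries three nitrogens, with N6 in the place of N9, and N9 with its two hydrogens stands on C8. C8 now has four different substituents: the methyl group, a hydrogen, N6 and N9. At the saddle point the reacting atoms C7, N9, C8 and N6 form a ring of four atoms. That saddle point and the minima on both sides were optimised at B3LYP-D3(BJ)/def2-SVP in the gas phase; B3LYP/def2-SVP and M06-2X/def2-TZVP enter as single points on those structures. What does going from the geometry's own level to each of the other two do to the barrier? And how high is the barrier at each level? For everything that comes next, barriers are counted from the separated molecules; unless something else is named they are given in electronic energy, in the gas phase, at B3LYP-D3(BJ)/def2-SVP. The first of the other two levels shares its basis set with the geometry's own level. Set against B3LYP-D3(BJ)/def2-SVP, B3LYP/def2-SVP//B3LYP-D3(BJ)/def2-SVP raises the barrier, counted from the separated molecules, by 6.7 kcal/mol, both in electronic energy in the gas phase. The second carries another functional and another basis set. Set against B3LYP-D3(BJ)/def2-SVP, M06-2X/def2-TZVP//B3LYP-D3(BJ)/def2-SVP raises the barrier, counted from the separated molecules, by 4.3 kcal/mol, both in electronic energy in the gas phase. Now the barriers themselves, in the same order of levels. Keeping the structures of the saddle point and of the minima on both sides as B3LYP-D3(BJ)/def2-SVP gave them, the barrier in electronic energy above the separated molecules in the gas phase is 51.6 kcal/mol at B3LYP-D3(BJ)/def2-SVP, 58.3 kcal/mol at B3LYP/def2-SVP and 55.9 kcal/mol at M06-2X/def2-TZVP.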